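`Cc1cc([Si](C)(C)C)c[c:7]([N:9]=[N+:5]=[N-:3])[n:2]1`

The one bond to make is N2-N3, and no bond is drawn as breaking. The step as drawn is `Cc1cc([Si](C)(C)C)c[c:7]([N:9]=[N+:5]=[N-:3])[n:2]1>>Cc1cc([Si](C)(C)C)c[c:7]2[n:9][n:5][n:3][n:2]12`. The step drawn here, read from left to right, is an azide-tetrazole ring closure. N3 is the end nitrogen of the azide group, N5 its middle nitrogen and N9 the nitrogen bonded to C7. N2 is the ring nitrogen next to C7. Once N2-N3 closes, the atoms N2, C7, N9, N5 and N3 make a new five-membered ring, and that ring shares C7 and N2 with the six-membered ring of the starting azide. The two bonds C7-N9 and N5-N3 both end up inside this new ring. A methyl group stands on the ring carbon on the other side of N2, and a trimethylsilyl group on the ring carbon across from N2. Neither group belongs to the new ring. In the drawing of the reactant N5 carries a formal plus charge and N3 a formal minus charge; the drawing of the product carries no formal charges at all.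

As a synthetic chemist I want to know where the top of the climb sits, how high it is and where the energy ends up. The path has a single stage. What follows is electronic energy at B3LYP-D3(BJ)/def2-SVP in the gas phase, with each barrier counted from the minimum at the reactant end of the path, wherever nothing else is named. By bond order is meant the Wiberg bond order in the IAO basis.

Take N2 and N3, the two atoms of the new bond. What do they show near the start of the stretch of the path? 2% of the way along the stretch of the path in which the bonds change, the electronic energy at B3LYP-D3(BJ)/def2-SVP in the gas phase lies 13.4 kcal/mol above the minimum at the reactant end of the path; N2-N3 measures 2.46 Å (bond order 0.09). Where does the transition state lie? The transition state lies at 46% of the stretch of the path in which the bonds change. How high is the barrier for this closure of N2-N3? The calculation gives a barrier that comes to 19.3 kcal/mol in electronic energy above the minimum at the reactant end of the path at B3LYP-D3(BJ)/def2-SVP in the gas phase. Beside it stands a barrier that comes to 19.2 kcal/mol in electronic energy above the minimum at the reactant end of the path at ωB97M-V/def2-TZVP//B3LYP-D3(BJ)/def2-SVP in the gas phase. Is the transition state early or late? Judged by how far the bond change has come at the transition state, 35% (under 40% early, over 60% late), the transition state is early; the per cent of the stretch says where it lies on the way, which is another measure. At what point of the stretch is N2-N3 half changed? N2-N3 is half changed at 60% of the stretch of the path in which the bonds change. Back at the transition state, the bond to look at is N2-N3 once more. 46% of the way along the stretch of the path in which the bonds change, the electronic energy at B3LYP-D3(BJ)/def2-SVP in the gas phase lies 19.3 kcal/mol above the minimum at the reactant end of the path; N2-N3 measures 2.01 Å (bond order 0.43). From the point at 46% of that stretch the energy has 20.9 kcal/mol yet to fall to the minimum at the product end of the path. This step has a reaction energy that comes to -1.6 kcal/mol in electronic energy between the minima at the two ends of the path at B3LYP-D3(BJ)/def2-SVP in the gas phase.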